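The ring of five atoms at the saddle point of `O=S(=O)(c1ccccc1)[CH:8]=[N+:6]=[N-:9].CO[C:3]#[CH:4]>>CO[C:3]1=[CH:4][N:9]=[N:6][C@H:8]1S(=O)(=O)c1ccccc1` is made up of C8, N6, N9, C4 and C3. As drawn, from left to right, this step is a 1,3-dipolar cycloaddition of a diazo compound to an alkyne. In the diazo compound, C8 carries a hydrogen and the phenylsulfonyl group and is double-bonded to N6, and N6 is bonded to the terminal N9. In the alkyne, C3 carries the methoxy group and C4 carries a hydrogen. Two bonds form: C8-C3 and N9-C4. C8-N6 drops to a single bond. The triple bond C3-C4 of the alkyne stands as a double bond in the product, a five-membered ring in which C8 is the one saturated ring atom, bearing the sulfonyl group.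

The saddle point and the minima on both sides were optimised at B3LYP-D3(BJ)/def2-SVP, and every other level named below is a single point on those geometries. What stays open is numerical. How high does the barrier stand at that level, and what does each of the other levels do to it? What does the reaction energy come to at each?

Unless something else is named, an energy here is an electronic energy at B3LYP-D3(BJ)/def2-SVP in the gas phase, and a barrier is counted from the separated molecules. Take the basis set alone first: in electronic energy in the gas phase, the change from B3LYP-D3(BJ)/def2-SVP to B3LYP-D3(BJ)/def2-TZVP//B3LYP-D3(BJ)/def2-SVP raises the barrier, counted from the separated molecules, by 4.1 kcal/mol. A different functional on the original basis set brings the next shift: in electronic energy in the gas phase, the change from B3LYP-D3(BJ)/def2-SVP to ωB97X-D/def2-SVP//B3LYP-D3(BJ)/def2-SVP raises the barrier, counted from the separated molecules, by 4.0 kcal/mol. Two further levels share a third functional, each with a basis set of its own. With the first of these, in electronic energy in the gas phase, the change from B3LYP-D3(BJ)/def2-SVP to M06-2X/6-31G(d)//B3LYP-D3(BJ)/def2-SVP raises the barrier, counted from the separated molecules, by 2.5 kcal/mol. With the second, in electronic energy in the gas phase, the change from B3LYP-D3(BJ)/def2-SVP to M06-2X/6-311+G(d,p)//B3LYP-D3(BJ)/def2-SVP raises the barrier, counted from the separated molecules, by 3.5 kcal/mol.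

Those are differences; the barriers themselves come next, in the same order of levels. Starting from the geometry's own level, the calculation places the saddle point at an 11.0 kcal/mol barrier in electronic energy above the separated molecules at B3LYP-D3(BJ)/def2-SVP in the gas phase. With the basis set changed, the saddle point stands at a 15.1 kcal/mol barrier in electronic energy above the separated molecules at B3LYP-D3(BJ)/def2-TZVP//B3LYP-D3(BJ)/def2-SVP in the gas phase. With the second functional the figure is a 15.0 kcal/mol barrier in electronic energy above the separated molecules at ωB97X-D/def2-SVP//B3LYP-D3(BJ)/def2-SVP in the gas phase. The third functional gives a 13.5 kcal/mol barrier in electronic energy above the separated molecules at M06-2X/6-31G(d)//B3LYP-D3(BJ)/def2-SVP in the gas phase with its first basis set. Its second basis set gives a 14.5 kcal/mol barrier in electronic energy above the separated molecules at M06-2X/6-311+G(d,p)//B3LYP-D3(BJ)/def2-SVP in the gas phase.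

Now the two ends of the step, taken in the same order of levels. The geometry's own level returns a reaction energy in electronic energy between the separate, relaxed molecules of the two sides at B3LYP-D3(BJ)/def2-SVP in the gas phase that comes to -65.1 kcal/mol. The other basis set on the same functional returns a reaction energy in electronic energy between the separate, relaxed molecules of the two sides at B3LYP-D3(BJ)/def2-TZVP//B3LYP-D3(BJ)/def2-SVP in the gas phase that comes to -57.5 kcal/mol. The second functional returns a reaction energy in electronic energy between the separate, relaxed molecules of the two sides at ωB97X-D/def2-SVP//B3LYP-D3(BJ)/def2-SVP in the gas phase that comes to -69.4 kcal/mol. The third functional returns a reaction energy in electronic energy between the separate, relaxed molecules of the two sides at M06-2X/6-31G(d)//B3LYP-D3(BJ)/def2-SVP in the gas phase that comes to -68.3 kcal/mol with its first basis set. With its second basis set it returns a reaction energy in electronic energy between the separate, relaxed molecules of the two sides at M06-2X/6-311+G(d,p)//B3LYP-D3(BJ)/def2-SVP in the gas phase that comes to -62.9 kcal/mol.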